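`C[c:1]1[o:7][c:6](=O)[nH][c:9]1O`

On seeing the two structures, the forecaster thought of a ring contraction by a shift of C6. Let us put what is drawn on the board before we follow that thought. The reactant is `C[c:1]1[o:7][c:6](=O)[nH][c:9]1O`, a ring of five atoms in which C6 carries an exocyclic oxygen and sits between O7 and the nitrogen. C9 bears a hydroxyl group, C1 a methyl group. The product is `C[C:1](=[O:7])[C@:9]1(O)N[C:6]1=O`. C6-O7 breaks and C6-C9 forms. C6 and C9 are already joined through the nitrogen, so a ring of three atoms closes, and O7 stays on C1 as the oxygen of an acetyl group.

Now the reasoning. The forecaster argued that the delocalisation of the five-membered ring would be given up. It reasoned that a strong bond from oxygen to a carbonyl carbon would have to be paid for as well. The small ring that closes was expected to be costly, and the forecaster judged that C9 would have to go from planar to tetrahedral on the way. The hydroxyl group on C9 was thought to push electrons toward the new bond, and the forecaster pictured C6 as a tolerable electrophile. In the forecaster's view neither help could make up for the costs. It concluded that the barrier should be very high. The forecaster reasoned that so costly a step should have a saddle point that looks like the product. The new bond should then be fairly short there, and the old bond was expected to be stretched beyond bonding. On the position of the saddle point the forecaster guessed late.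

We turn to the optimised saddle point, where the reacting atoms C1, O7, C6 and C9 form a ring of four atoms, and it carries a single imaginary frequency of 313i cm-1. We take the new bond to begin with. The product has a C6-C9 distance of 1.50 Å at the product end of the path, and the saddle point shows a C6-C9 distance of 2.09 Å at the transition state. The forecast of 1.85 Å for C6-C9 is 0.24 Å shorter than the calculated value. Next comes the bond that is given up. We start with a C6-O7 distance of 1.38 Å at the reactant end of the path, and at the top of the path we find a C6-O7 distance of 2.28 Å at the transition state. For this distance, the forecast of 1.98 Å for C6-O7 is 0.30 Å shorter than the calculated value.

How high is the climb? A word on conventions at this point: barriers are counted from the minimum at the reactant end of the path; unless something else is named they are given in electronic energy, in the gas phase, at B3LYP-D3(BJ)/def2-SVP. Single points on the same geometries give a 66.8 kcal/mol barrier in electronic energy above the minimum at the reactant end of the path at M06-2X/def2-TZVP//B3LYP-D3(BJ)/def2-SVP in the gas phase. The other functional yields a 64.3 kcal/mol barrier in electronic energy above the minimum at the reactant end of the path at ωB97M-V/def2-TZVP//B3LYP-D3(BJ)/def2-SVP in the gas phase. At the level of the geometry itself we have a 62.8 kcal/mol barrier in electronic energy above the minimum at the reactant end of the path at B3LYP-D3(BJ)/def2-SVP in the gas phase. The blind forecast of 58.0 kcal/mol for the barrier in electronic energy above the minimum at the reactant end of the path at B3LYP-D3(BJ)/def2-SVP in the gas phase lies 4.8 kcal/mol under the calculated value.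

What remains is how far along the saddle point sits. Here we need one more convention: by bond order is meant the Wiberg bond order in the IAO basis, by charge the IAO charge. The electronic picture has a bond order of 0.20 for C6-C9 at the transition state and a bond order of 0.17 for C6-O7. Counted as progress, C6-C9 stands at 21% of its change in bond order, while C6-O7 stands at 85% of its change in bond order. In the motion across the top, C6-O7 makes up 75% of the stretching of the two forming and breaking bonds in the imaginary mode. O7 is worth a look too, with -0.31 e on O7 at the reactant end of the path and -0.52 e on O7 at the transition state. Then the mean of the two bonds: on average the two forming and breaking bonds stand at 53% of their change in bond order. As to where that places the saddle point, the blind forecast that the transition state would be late does not hold: this is a central transition state.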